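The forecaster could see the structures, the bonds that change, the level, the medium and the question, and it could see no number of the calculation. The step as drawn is `C1CC1[NH2+:7][BH3-:3].C[C:9](COC(F)(F)F)=[O:1]>>C1CC1[NH:7][BH2:3].C[C@H:9](COC(F)(F)F)[OH:1]`. The step drawn here, read from left to right, is a transfer of two hydrogens from an amine borane to a carbonyl group. Partner A is `[BH3-:3][NH2+:7]C1CC1`, which bears H3, B3, H7 and N7, and partner B is `C[C:9](=[O:1])COC(F)(F)F`, which bears O1 and C9.

In partner A, N7 carries H7, a second hydrogen and a cyclopropyl ring, and it is bonded to B3, which carries H3 and two further hydrogens. In partner B, C9 is double-bonded to O1 and carries a methyl group and a methylene group bearing the trifluoromethoxy group. The labels fix the drawn change: H3 passes from B3 to C9, and H7 passes from N7 to O1. So H3-C9 and H7-O1 form, B3-H3 and H7-N7 break, and C9-O1 drops to a single bond.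

The forecaster assumed that the two transfers would be out of step. Hydride transfer to carbon was thought to be the harder event, and the forecaster reasoned that H3 would stand roughly midway to C9 at the saddle point. The proton transfer from N7 to O1 should be the easier event, and H7-N7 should be lengthened only modestly with O1 already pulling on it. The forecaster reasoned that the hydride would be well across and that the proton would still belong mostly to nitrogen. The forecaster concluded that such a transition state would be central. The forecaster reasoned that the trifluoromethoxy group would make C9 more electrophilic and that this would lower the barrier. It thought that the methyl group would raise the barrier slightly. It reasoned that the cyclopropyl group would make H7-N7 a bit more acidic and that this would aid the proton transfer. It judged that a ketone would still be sluggish toward an uncatalysed transfer of this kind, and it guessed a value for the barrier on that balance.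

In the calculation, the path runs in one stage. For the energies, energies are given in electronic energy at ωB97M-V/def2-TZVP//B3LYP-D3(BJ)/def2-SVP in the gas phase and a barrier is counted from the separated molecules, unless something else is named. The overall change carries a reaction energy that comes to -22.4 kcal/mol between the separate, relaxed molecules of the two sides, in electronic energy at ωB97M-V/def2-TZVP//B3LYP-D3(BJ)/def2-SVP in the gas phase. The climb to the saddle point comes out as a 3.9 kcal/mol barrier above the separated molecules, in electronic energy at ωB97M-V/def2-TZVP//B3LYP-D3(BJ)/def2-SVP in the gas phase. The blind forecast of 23.0 kcal/mol for the barrier in electronic energy above the separated molecules at ωB97M-V/def2-TZVP//B3LYP-D3(BJ)/def2-SVP in the gas phase proved 19.1 kcal/mol too high. The saddle point asks 18.6 kcal/mol of electronic energy to distort partner A into its transition-state shape at B3LYP-D3(BJ)/def2-SVP in the gas phase. It also asks 17.2 kcal/mol of electronic energy to distort partner B into its transition-state shape at B3LYP-D3(BJ)/def2-SVP in the gas phase. Opposite these two costs stands an electronic interaction energy of -38.1 kcal/mol between the two distorted partners at the transition state at B3LYP-D3(BJ)/def2-SVP in the gas phase.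

The geometry comes next, starting with H3. On the boron side the path opens with B3-H3 at 1.23 Å at the reactant end of the path and passes through B3-H3 at 1.36 Å at the transition state. On the carbon side the path ends with H3-C9 at 1.11 Å at the product end of the path, and it passes through H3-C9 at 1.38 Å at the transition state. The forecast of 1.45 Å for H3-C9 proved 0.07 Å too long, which counts as a hit. The proton side opens with H7-N7 at 1.03 Å at the reactant end of the path and passes through H7-N7 at 1.13 Å at the transition state. The forecast of 1.15 Å for H7-N7 proved 0.02 Å too long, which counts as a hit. On the oxygen side the path passes through H7-O1 at 1.40 Å and ends with H7-O1 at 0.97 Å at the product end of the path.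

Then the electrons. Charges are IAO charges and bond orders are Wiberg bond orders in the IAO basis, at B3LYP-D3(BJ)/def2-SVP. Partner A has given up 0.29 e of charge at the transition state, and partner B has taken up 0.29 e of charge at the transition state. In the frontier orbitals, the gap from the HOMO of partner B to the LUMO of partner A at B3LYP-D3(BJ)/def2-SVP, 8.1 eV, is larger than the gap from the HOMO of partner A to the LUMO of partner B at B3LYP-D3(BJ)/def2-SVP, 6.3 eV. The oxygen end opens with O1 with a charge of -0.43 e at the reactant end of the path and passes through O1 with a charge of -0.57 e at the transition state. The carbon end opens with C9 with a charge of 0.42 e at the reactant end of the path and passes through C9 with a charge of 0.31 e at the transition state.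

The last question is how far the bonds have come. On the hydride side, B3-H3 has covered 48% of the way to its product bond order, and H3-C9 has covered 45% of the way to its product bond order. On the proton side, H7-N7 has covered 27% of the way to its product bond order, and H7-O1 has covered 28% of the way to its product bond order. The carbon-oxygen and boron-nitrogen links show a bond order of 1.35 for C9-O1 and a bond order of 0.89 for B3-N7. On average the four forming and breaking bonds stand at 37% of their change in bond order, and the calculation assigns a synchronicity of 0.83 at the transition state. The blind forecast that the transition state would be central does not hold: the saddle point is early.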